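What could the forecaster see, and what not? It saw the drawn structures, the bonds that change, the level of theory and the medium. It saw no energy, no length and no bond order from the calculation.

What do the structures say by themselves? The reactant `O=[N+]([O-])c1cccc([N:7]2[C:6](=O)[CH2:9][CH2:2]2)c1` holds a four-membered ring made of N7, C6, C9 and C2. C6 carries the carbonyl oxygen. N7 carries a benzene ring with a nitro group on it. The products are `O=[N+]([O-])c1cccc([N:7]=[C:6]=O)c1` and `[CH2:9]=[CH2:2]`. To get there, C9-C6 breaks and C2-N7 breaks. No bond forms between the two fragments, which simply part.

Which of the two cleavages would be further stretched at the transition state? The forecaster reasoned that the aryl group with its nitro substituent could take up negative charge gathering on N7 as C2-N7 stretches. It expected C2-N7 to be the longer of the two breaking bonds there, and it expected C9-C6 to be stretched to a lesser degree.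

How high would the barrier be? The forecaster thought that the nitro group and the aryl group's conjugation with the growing isocyanate should ease the climb. It reasoned that cutting two sigma bonds in a small ring with no outside help would still demand a great deal of enthalpy.

Where on the path would the saddle point lie? The forecaster argued that both bonds would be stretched beyond their reactant values while the new pi bonds of the fragments would be only partly developed. It concluded that the transition state should be central.

Now to the geometry, one bond at a time. The ring starts with a C9-C6 distance of 1.54 Å at the reactant end of the path, and the optimised saddle point has a C9-C6 distance of 1.90 Å at the transition state. On this carbon-carbon length, the forecast of 2.05 Å for C9-C6 came out 0.15 Å too long, which counts as a hit.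

The other ring bond comes next. The path begins with a C2-N7 distance of 1.47 Å at the reactant end of the path, and at its top stands a C2-N7 distance of 2.28 Å at the transition state. The forecast of 2.30 Å for C2-N7 came out 0.02 Å too long, which counts as a hit.

What does the climb cost? A convention is needed for that question: barriers are counted from the reactant at its lowest located minimum; unless something else is named they are given in enthalpy, in the gas phase, at PBE0-D3(BJ)/def2-TZVP//B3LYP-D3(BJ)/def2-SVP. The calculation finds a 57.1 kcal/mol barrier in enthalpy above the reactant at its lowest located minimum at PBE0-D3(BJ)/def2-TZVP//B3LYP-D3(BJ)/def2-SVP in the gas phase. As to this height, the blind forecast of 45.0 kcal/mol for the barrier in enthalpy above the reactant at its lowest located minimum at PBE0-D3(BJ)/def2-TZVP//B3LYP-D3(BJ)/def2-SVP in the gas phase came out 12.1 kcal/mol too low.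

How far have the two bonds come in terms of bond order? A word on the quantities: the bond orders are of Wiberg's kind, in the IAO basis and the charges are IAO charges, at B3LYP-D3(BJ)/def2-SVP. In these terms C9-C6 stands at 52% of its change in bond order at the transition state, while C2-N7 stands at 81% of its change in bond order. On average the two breaking bonds stand at 66% of their change in bond order. Regarding the place of the saddle point on the path, the blind forecast that the transition state would be central does not hold: the transition state is late.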